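The bonds to be made and broken stand in the labelled reaction `C=[C:4](C)[CH:1](C)[OH:5].[H]/[N:8]=[CH:6]\N>>C[CH:1]=[O:5].C=[C:4](C)[CH:6](N)[NH2:8]`. Two bonds form, C4-C6 and H5-N8, and two break, C1-C4 and O5-H5. C1-O5 rises to a double bond, and C6-N8 drops to a single bond. On the left, C1 carries a methyl group, the hydroxyl oxygen O5 and the alkene carbon C4. On the right, C1 and O5 leave as a small carbonyl molecule that keeps the methyl group. C4 keeps its own methyl group and its methylene end, and it is now bound to C6. C6 starts as the carbon of the partner, doubly bound to N8 and carrying an amino group, and it ends with two nitrogens and C4. H5 travels from O5 to N8. At the saddle point the reacting atoms form a ring of six atoms, running through C4, C6, N8, H5, O5 and C1.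

That saddle point and the minima on both sides were optimised at B3LYP-D3(BJ)/def2-SVP, and each other level in this discussion is a single point on those geometries. How high is the barrier at the geometry's own level? What do the other levels give for the same saddle point, and what for the reaction energy? How far does each barrier lie from the geometry's own level? The case speaks for these levels on this one saddle point and is read no further.

For the energies, barriers are counted from the separated molecules; unless something else is named they are given in electronic energy, in the gas phase, at B3LYP-D3(BJ)/def2-SVP. The step from these structures carries a barrier of 43.8 kcal/mol in electronic energy above the separated molecules at B3LYP-D3(BJ)/def2-SVP in the gas phase. A single point with the dispersion term left off gives the same saddle point a barrier of 51.7 kcal/mol in electronic energy above the separated molecules at B3LYP/def2-SVP//B3LYP-D3(BJ)/def2-SVP in the gas phase. The next two levels each bring another functional and another basis set. The first of this pair assigns the saddle point a barrier of 55.4 kcal/mol in electronic energy above the separated molecules at M06-2X/def2-TZVP//B3LYP-D3(BJ)/def2-SVP in the gas phase. The second of the pair assigns it a barrier of 55.4 kcal/mol in electronic energy above the separated molecules at ωB97M-V/def2-TZVP//B3LYP-D3(BJ)/def2-SVP in the gas phase.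

Now the two sides of the drawn reaction. They stand apart by a 1.7 kcal/mol reaction energy in electronic energy between the separate, relaxed molecules of the two sides at B3LYP-D3(BJ)/def2-SVP in the gas phase. With the dispersion term left off, the entry is a 2.0 kcal/mol reaction energy in electronic energy between the separate, relaxed molecules of the two sides at B3LYP/def2-SVP//B3LYP-D3(BJ)/def2-SVP in the gas phase. One of the remaining single points yields a 3.3 kcal/mol reaction energy in electronic energy between the separate, relaxed molecules of the two sides at M06-2X/def2-TZVP//B3LYP-D3(BJ)/def2-SVP in the gas phase. The other yields a 2.1 kcal/mol reaction energy in electronic energy between the separate, relaxed molecules of the two sides at ωB97M-V/def2-TZVP//B3LYP-D3(BJ)/def2-SVP in the gas phase.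

The barriers can then be set against the geometry's own level, in the same order. The dispersion term has a number of its own: at B3LYP-D3(BJ)/def2-SVP, in electronic energy, the D3(BJ) dispersion term lowers the barrier, counted from the separated molecules, by 7.9 kcal/mol. Two single points remain. For the first of them, going from B3LYP-D3(BJ)/def2-SVP to M06-2X/def2-TZVP//B3LYP-D3(BJ)/def2-SVP, in electronic energy in the gas phase, raises the barrier, counted from the separated molecules, by 11.6 kcal/mol. For the second, going from B3LYP-D3(BJ)/def2-SVP to ωB97M-V/def2-TZVP//B3LYP-D3(BJ)/def2-SVP, in electronic energy in the gas phase, raises the barrier, counted from the separated molecules, by 11.6 kcal/mol.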